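The groups next to the copper come first, in this step between a copper complex and a bromophenyl coumarin ester: `CCOC(=O)c1cc2ccc(-c3cc[c:6]([Br:2])cc3)cc2oc1=O.[Cu:5]<-1([N:3]2C(=[O:4])CCC2)<-[NH](C)CC[NH:1]1C>>[Cu:5]<-1([N:3]2CCCC2=[O:4])([c:6]2ccc(cc2)-c2ccc3c(c2)oc(c(c3)C(OCC)=O)=O)([Br:2])<-[NH:1](C)CC[NH]1C`. At the start Cu5 bears dimethylethylenediamine and a deprotonated pyrrolidinone. OrbMol v2 (a neural network potential) yielded coordinates and energies. An arrow in the drawing is a bond whose two electrons come from the ligand. The diamine forms a five-membered ring with Cu5 through its two nitrogens, and each of those nitrogens bears a methyl group and a hydrogen. The lactam ring holds four carbons and N3, and Cu5-N3 is its link to the metal, while O4 sits on the carbonyl carbon of that ring. H1 is on one of the diamine nitrogens.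

The change drawn is an oxidative addition of an aryl halide to a neutral copper complex. The partner is a coumarin with an ethyl ester on its lactone ring and a phenyl ring on its benzene ring, and that phenyl ring carries Br2 on C6, opposite the link between the rings. As the drawing has it, Cu5-C6 and Cu5-Br2 form while C6-Br2 breaks. In the end drawing the lactam and the diamine stay on Cu5, beside the aryl group and Br2. The ethyl ester and the coumarin rings keep all their bonds from one side of the step to the other.

Which spin state does the complex carry? The complex was taken as a singlet throughout. How do the two partners sit at the start? The two drawn molecules form one complex at the start. At the start the aryl halide lies beside the complex and is not bound to Cu5, so the barrier holds its whole approach.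

How far does C6-Br2 stretch along the path? At the transition state C6-Br2 comes to 2.31 Å; it is 1.90 Å at the start and 3.01 Å at the end. How much of the new bonding to Cu5 is in place at the transition state? At the transition state Cu5-C6 is 1.99 Å, at the end 1.91 Å. Cu5-Br2 is 2.33 Å in the transition structure and 2.34 Å at the end. What happens to the angles around the metal, and to the link to the lactam? The angle C6-Cu5-Br2 is 64° at the saddle point and 90° at the end. The angle N3-Cu5-C6 is 91° in the transition structure and 81° at the end. Cu5-N3 is 1.98 Å at the transition state and 1.90 Å at the end. Does H1 stay in contact with O4 on the lactam as the aryl group arrives? At the start the contact H1···O4 is 1.9 Å, at the transition state 1.8 Å, at the end 2.0 Å.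

What does the step cost? OrbMol v2 was fitted to ωB97M-V/def2-TZVPD; a small network taught at this level on like steps corrected its electronic energies. Zero-point energy is left out of the electronic energies. Numbers mean gas-phase electronic energy, counted from the first minimum, save where noted. The climb to the saddle point takes a barrier that comes to 18.1 kcal/mol in electronic energy. The barrier counts from a single arrangement and conformer of the partners, and a lower one may exist. The same climb comes to a barrier of 16.6 kcal/mol in free energy (298 K, one atmosphere, Grimme's treatment of low modes). The thermal terms were taken from the uncorrected potential. And where does the path finish? The second minimum sits 10.4 kcal/mol above the first in electronic energy. In free energy at 298 K, the end minus the start is 9.1 kcal/mol. The end minimum then faces a return barrier of 7.7 kcal/mol in electronic energy. One nitrogen of the chelating ligand is held only loosely by copper once this step has ended.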